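I start at the reactant end of the path, with every bond still as drawn. The reaction is `CC(C)(C)/[CH:8]=[N+:6](/C)[O-:4].C[C:3]#[C:9]Br>>CC(C)(C)[C@H:8]1[N:6](C)[O:4][C:3](C)=[C:9]1Br`. As drawn, from left to right, this step is a 1,3-dipolar cycloaddition of a nitrone to an alkyne.

I read the atoms one by one. In the nitrone, C8 carries a tert-butyl group and one hydrogen, and it is double-bonded to N6. N6 carries a methyl group and O4. N6 holds the formal plus charge, and O4 holds the formal minus charge. In the alkyne, C3 carries a methyl group and C9 carries bromine. C9-C3 is a triple bond there.

Now I read the product side. C8-C9 forms. O4-C3 forms. Those are the two new bonds, and I am sure of that count. C8-N6 drops to a single bond. C9-C3 is drawn as a double bond on this side. The product ring as drawn has five atoms. Bromine ends up on the ring carbon next to C8, and the methyl group from the alkyne ends up on the ring carbon next to O4. The formal charges on N6 and O4 are gone from the drawing. That is my map of the bonds, and I stick to it.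

I want distances and heights along the path, so I fix my terms. By bond order is meant the Wiberg bond order in the IAO basis, by charge the IAO charge. Also, unless something else is named, barriers are counted from the complex of the two partners and given in electronic energy, in the gas phase, at B3LYP-D3(BJ)/def2-SVP.

My eye goes to C8-C9 and O4-C3. At 25% of the stretch of the path in which the bonds change, the electronic energy at B3LYP-D3(BJ)/def2-SVP in the gas phase is 18.0 kcal/mol above the complex of the two partners, with C8-C9 at 2.41 Å (bond order 0.17), O4-C3 at 2.35 Å (0.15).

Where does the transition state lie? 37% of the stretch of the path in which the bonds change lies before the transition state.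

How high is it? The calculation finds a 19.5 kcal/mol barrier above the complex of the two partners, in electronic energy at B3LYP-D3(BJ)/def2-SVP in the gas phase. Beside that figure I set a 22.5 kcal/mol barrier above the complex of the two partners, in electronic energy at ωB97M-V/def2-TZVP//B3LYP-D3(BJ)/def2-SVP in the gas phase.

How far have the forming bonds come at that saddle point? The two forming bonds have made 28% of their change in bond order at the transition state, on average: by that measure (under 40% early, over 60% late) it is early; where it lies on the way, in per cent of the stretch, is another measure.

I note the shape of the profile too. The path runs in one stage.

Then I look again at C8-C9 and O4-C3, the same two bonds. At 77% of the stretch of the path in which the bonds change, the electronic energy at B3LYP-D3(BJ)/def2-SVP in the gas phase is 6.0 kcal/mol below the complex of the two partners, with C8-C9 at 1.71 Å (bond order 0.86), O4-C3 at 1.78 Å (0.72).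

From the point at 77% of that stretch the energy has 40.4 kcal/mol yet to fall to the minimum at the product end of the path. The step has a reaction energy that comes to -46.4 kcal/mol between the minima at the two ends of the path, in electronic energy at B3LYP-D3(BJ)/def2-SVP in the gas phase.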